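Question: for the step `[H]/[N:1]=[C:8](\O)[N:2](C)[C:9](=O)O>>C/[N:2]=[C:8](\O)[NH:1][C:9](=O)O`, how far does the computed barrier differ between the levels applied to the same set of optimised structures?

Answer. In the reactant `[H]/[N:1]=[C:8](\O)[N:2](C)[C:9](=O)O`, the central carbon C8 carries a hydroxyl group, an imine nitrogen N1 that bears one hydrogen, and the amide-type nitrogen N2. N2 holds a methyl group and the carboxyl carbon C9, which has its own carbonyl oxygen and hydroxyl group. In the product `C/[N:2]=[C:8](\O)[NH:1][C:9](=O)O`, the carboxyl group sits on N1, and N2 keeps only its methyl group and C8. The carboxyl group therefore moves from one nitrogen of C8 to the other. The bond C9-N1 forms and the bond N2-C9 breaks. As drawn, N2-C8 rises to a double bond and C8-N1 drops to a single bond. At the saddle point the reacting atoms N1, C8, N2 and C9 form a ring of four atoms.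

Two things are open. How high is the barrier for this migration? By how much does the number differ when other levels are applied to the structures already found?

The convention comes before any energy: the level is B3LYP-D3(BJ)/def2-SVP in the gas phase and the energies are given in electronic energy, unless something else is named; a barrier is counted from the minimum at the reactant end of the path.

The shifts are taken one level at a time, beginning with the level that keeps the basis set of the optimisation. In the calculation, going from B3LYP-D3(BJ)/def2-SVP to B3LYP/def2-SVP//B3LYP-D3(BJ)/def2-SVP, in electronic energy in the gas phase, moves the barrier, counted from the minimum at the reactant end of the path, by 0.5 kcal/mol, which counts as about the same. For the next level, going from B3LYP-D3(BJ)/def2-SVP to M06-2X/def2-TZVP//B3LYP-D3(BJ)/def2-SVP, in electronic energy in the gas phase, moves the barrier, counted from the minimum at the reactant end of the path, by 0.6 kcal/mol, which counts as about the same. For the remaining one, going from B3LYP-D3(BJ)/def2-SVP to ωB97M-V/def2-TZVP//B3LYP-D3(BJ)/def2-SVP, in electronic energy in the gas phase, moves the barrier, counted from the minimum at the reactant end of the path, by 0.6 kcal/mol, which counts as about the same.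

Now the barriers themselves, in the same order of levels. The optimisation level itself yields a 36.7 kcal/mol barrier in electronic energy above the minimum at the reactant end of the path at B3LYP-D3(BJ)/def2-SVP in the gas phase. The single points then give a 36.2 kcal/mol barrier in electronic energy above the minimum at the reactant end of the path at B3LYP/def2-SVP//B3LYP-D3(BJ)/def2-SVP in the gas phase. Next stands a 37.4 kcal/mol barrier in electronic energy above the minimum at the reactant end of the path at M06-2X/def2-TZVP//B3LYP-D3(BJ)/def2-SVP in the gas phase. The series closes with a 36.2 kcal/mol barrier in electronic energy above the minimum at the reactant end of the path at ωB97M-V/def2-TZVP//B3LYP-D3(BJ)/def2-SVP in the gas phase.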